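`FC(F)[C:9]#[N+:6][S-:3].C[C:8]1=[CH:4]CCC1=O`

What does exchanging the methyl group on C8 for a methoxy group do to the barrier when a nitrile sulfide adds across the ring double bond of a cyclopentenone? The nitrile sulfide `FC(F)[C:9]#[N+:6][S-:3]` has a difluoromethyl group on C9, and S3 is its other end. Its partner is `C[C:8]1=[CH:4]CCC1=O` in the methyl member and `CO[C:8]1=[CH:4]CCC1=O` in the methoxy member. Both partners are five-membered rings, with C8 joined to the ketone carbon and a hydrogen on C4. Two bonds form, C9-C8 and S3-C4, the triple bond C9-N6 drops to a double bond, and the double bond C8-C4 drops to a single bond. The varied group sits on C8, an atom that gains a bond.

The forecaster reasoned that S3 would be the nucleophilic end and would engage C4. Anything that made C4 less electrophilic should slow the reaction. A methoxy group on C8 should push electron density onto C4 and should give the starting alkene a stabilisation that would be lost with the double bond. A methyl group in the same place would do much less of either. The forecaster expected the methyl member to have the lower barrier and guessed a definite gap between the two.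

Energies are given in electronic energy at ωB97M-V/def2-TZVP//B3LYP-D3(BJ)/def2-SVP in the gas phase, unless something else is named, and a barrier is counted from the separated molecules. The blind forecast that the methyl member would have the lower barrier holds: the barrier in electronic energy above the separated molecules at ωB97M-V/def2-TZVP//B3LYP-D3(BJ)/def2-SVP in the gas phase for the methyl member, 4.6 kcal/mol, is lower than that for the methoxy member, 8.1 kcal/mol. On the size of the gap, the blind forecast of 2.0 kcal/mol for the gap by which the methyl member would lie below the other, both barriers taken in electronic energy above the separated molecules at ωB97M-V/def2-TZVP//B3LYP-D3(BJ)/def2-SVP in the gas phase, came out 1.5 kcal/mol too small, which counts as a hit. Taken member against member, the barrier in electronic energy above the separated molecules at ωB97M-V/def2-TZVP//B3LYP-D3(BJ)/def2-SVP in the gas phase of the methyl member lies 3.5 kcal/mol below that of the methoxy member. Beside this stands a second pair of barriers: the barrier in electronic energy above the separated molecules at B3LYP-D3(BJ)/def2-SVP in the gas phase for the methyl member, -0.2 kcal/mol, is lower than that for the methoxy member, 2.1 kcal/mol.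

Now the transition states, bond by bond. The group that was changed stands on C8. The next bond to ask about is C9-C8, and the calculation finds that C9-C8 at the transition state of the methyl member, 2.26 Å, is shorter than that bond at the transition state of the methoxy member, 2.33 Å. The other new bond is S3-C4, where S3-C4 at the transition state of the methoxy member, 2.51 Å, is shorter than that bond at the transition state of the methyl member, 2.63 Å. As for the position on the path, the transition state is early in both members.

Where does the step end? The reaction energy in electronic energy between the separate, relaxed molecules of the two sides at ωB97M-V/def2-TZVP//B3LYP-D3(BJ)/def2-SVP in the gas phase for the methyl member, -52.5 kcal/mol, is lower than that for the methoxy member, -48.9 kcal/mol.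

The reacting atoms remain. Charges are IAO charges and bond orders are Wiberg bond orders in the IAO basis, at B3LYP-D3(BJ)/def2-SVP. On C8 itself, the charge on C8 at the transition state of the methoxy member, 0.13 e, is more positive than that at the transition state of the methyl member, -0.06 e. At C9, its new neighbour, the charge on C9 at the transition state of the methyl member, 0.07 e, is more positive than that at the transition state of the methoxy member, 0.03 e. Across the old double bond, the charge on C4 at the transition state of the methoxy member, -0.14 e, is more negative than that at the transition state of the methyl member, -0.11 e. At S3, the charge on S3 at the transition state of the methoxy member, 0.13 e, is more positive than that at the transition state of the methyl member, 0.07 e.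

Does the charge on S3 at the transition state go along with the barrier here?

In this pair the lower barrier in electronic energy above the separated molecules at ωB97M-V/def2-TZVP//B3LYP-D3(BJ)/def2-SVP in the gas phase goes with the less positive charge on S3 at the transition state.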